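The bonds that have to be made and the bonds that have to give way, named by their atom labels, can all be read from this drawing: `C/[N+:4]([O-:2])=[CH:8]/C#N.CN(C)[C:1]#[N:3]>>CN(C)[C:1]1=[N:3][C@@H:8](C#N)[N:4](C)[O:2]1`. As drawn, from left to right, this step is a 1,3-dipolar cycloaddition of a nitrone to a cyano group. Two bonds form: C8-N3 joins the nitrone carbon to the nitrogen of the cyano group, and O2-C1 joins the nitrone oxygen to the carbon of that same cyano group. The left side holds two separate molecules. The nitrone carries a formal plus charge on N4 and a formal minus charge on O2, with a methyl group on N4. Its carbon, C8, bears one hydrogen and a second cyano group, which is a different one from the group that reacts. The other molecule is dimethylcyanamide, where a dimethylamino group sits on C1 and a triple bond joins C1 to N3. The right side holds a single neutral molecule built on a five-membered ring of O2, C1, N3, C8 and N4. The drawing shows no bond lost outright: C8-N4 drops to a single bond, and N3-C1, triple on the left, is a double bond in the ring. Both formal charges are gone from the drawn product. C8 is a stereocentre there, and the product is drawn as one mirror form. Throughout this class two molecules become one; both reaction energies are differences between the separate, relaxed molecules of the two sides, product side less reactant side; the geometries, the harmonic frequencies and the energies all come from one level, B3LYP-D3(BJ)/def2-SVP in the gas phase. This step has an electronic reaction energy of -32.1 kcal/mol; with zero-point energy it stands at -28.5 kcal/mol: a correction of +3.6 kcal/mol. The correction is a change in zero-point energy, the energy that every vibration keeps even at absolute zero: where two molecules join, part of their translation and rotation turns into new vibrations, which add to the product side's zero-point energy. For the 22,029 computed steps of whatever class in which two molecules become one, the largest with 28 non-hydrogen atoms, the correction has a median of +4.5 kcal/mol, and four in five lie between +3.4 kcal/mol and +5.6 kcal/mol; for a similar step of a class not counted here: add 4.5 kcal/mol to its electronic reaction energy; margin 1.1 kcal/mol. That count is mostly of cycloadditions, though, and a whole class of any kind can lie outside its margin. Counting this class alone, 67 steps give a median correction of +3.6 kcal/mol, four in five between +3.3 kcal/mol and +3.8 kcal/mol; the step told here stands inside that range. With the class known, add 3.6 kcal/mol to a further step's electronic reaction energy to get the one with zero-point energy, with a margin of 0.3 kcal/mol, as far as that range reaches from the median; it is the correction's spread that the margin measures: how accurate the reaction energy is at this level is another matter. Here the rule by the count of molecules yields -27.6 kcal/mol and the calculation -28.5 kcal/mol: a gap of 0.9 kcal/mol, inside that rule's margin of 1.1 kcal/mol. With the class's median, -32.1 kcal/mol plus 3.6 kcal/mol, the estimate for this step, -28.5 kcal/mol, meets the computed value to the tenth; on this step the class's rule is the closer of the two.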